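`C[n:5]1[n:9][n:7][c:1](-c2ccccc2-c2ccccc2)[n:3]1>>C[N-:5][N+:3]#[C:1]c1ccccc1-c1ccccc1.[N:9]#[N:7]`

`CCOc1ccccc1-[c:1]1[n:7][n:9][n:5](C)[n:3]1>>CCOc1ccccc1[C:1]#[N+:3][N-:5]C.[N:7]#[N:9]`

Each of the two reactions drawn here, read from left to right, is a loss of dinitrogen from a 2-substituted tetrazole to a nitrile imine.

The single change between the two structures lies at one ortho position of the benzene ring on C1: the phenyl member has a phenyl group there, and the ethoxy member has an ethoxy group, bound through its oxygen. All other atoms are common to the two. Each reactant holds a five-membered ring of one carbon and four nitrogens, running C1, N3, N5, N9, N7 and back to C1. A methyl group stands on N5, and the benzene ring is joined to C1. The changed group stands on the ring carbon adjacent to the one joined to C1, so it sits neither on a reacting atom nor next to one: three bonds separate C1 from the group's attached atom. In both members two ring bonds break, C1-N7 and N5-N9, and the drawing shows no new bond between atoms that were unbonded. This opens the ring and releases N7 and N9 as a unit. N9-N7 is drawn as the triple bond of dinitrogen. The other product is an open chain of C1, N3 and N5, with C1-N3 drawn as a triple bond, a formal positive charge on N3 and a formal negative charge on N5. The methyl group remains on N5, and the substituted benzene ring remains on C1.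

All barriers here are electronic energies from one level, B3LYP-D3(BJ)/def2-SVP; both members' barriers are counted from the reactant at its lowest located minimum; no lower barrier is named where the two lie within 1.0 kcal/mol; both media use one set of geometries, optimised in the gas phase. The barriers in the gas phase are 41.6 kcal/mol for the phenyl member and 42.7 kcal/mol for the ethoxy member, a gap of 1.1 kcal/mol with the phenyl member as the lower. In a conductor-like polarizable continuum model of acetonitrile, the phenyl member has a barrier of 45.2 kcal/mol and the ethoxy member one of 45.9 kcal/mol; with 0.7 kcal/mol between the two, the barriers are too close to call. Set against the gas phase, the conductor-like model of acetonitrile moves the phenyl member's barrier by +3.6 kcal/mol and the ethoxy member's by +3.2 kcal/mol: the gap (the ethoxy member's barrier less the phenyl member's) goes from +1.1 kcal/mol to +0.7 kcal/mol and so moves by 0.4 kcal/mol. Over 46 counted pairs, made of 46 reactions of this class, the same change of medium moves a barrier by 3.0 kcal/mol in the median and a pair's gap by 0.4 kcal/mol, sizes without sign; eight of ten gaps move by 1.3 kcal/mol or less; the order that is called in the gas phase, in 30 pairs, stands in the conductor-like model of acetonitrile in 24, is turned round in none and is too close to call in 6; the count takes in this pair too. As for a further pair of this class, the estimate of the gap in the conductor-like model of acetonitrile is the gap in the gas phase, to within 1.3 kcal/mol in eight cases of ten; against a gap's 0.4 kcal/mol, a barrier's own median move is 3.0 kcal/mol: twice as much or more; these numbers are on the change of medium alone, not on how true the continuum model is. This pair's gap moves by 0.4 kcal/mol, within the allowance of 1.3 kcal/mol; the phenyl member has the lower barrier in the gas phase; in the conductor-like model of acetonitrile the two are too close to call.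

How often such an estimate holds was counted on some computed cases of the class; for further cases it may hold less often.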